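The forecaster's first thought was that the azo unit of `C/N=N/N` would insert into the amide carbon-nitrogen bond of `CNC=O`. It pictured a four-centre exchange, in which the pi systems should find little chance to align.

Which bonds change? The labelled reaction is `C[NH:5][CH:4]=O.C/[N:2]=[N:1]/N>>C[N:2]([N:1](N)[CH:4]=O)[NH:5]C`. N1-C4 forms and N2-N5 forms. N5-C4 breaks. N1-N2 drops to a single bond. The four atoms N1, N2, N5 and C4 make up a ring at the transition state, and the product side is one molecule, `CNN(C)N(N)C=O`.

What did the forecaster make of the bond to be broken? The forecaster reasoned that the amide bond should be strong because the lone pair of its nitrogen is shared with the carbonyl group. It thought that this sharing would have to be given up at the saddle point, while the new bond to C4 would not yet be an amide bond in its own right.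

Where would that put the transition state? The forecaster judged that the new nitrogen-nitrogen single bond should be weak beside the carbon-nitrogen bond given up, so the product was expected to lie above the reactants. The forecaster concluded that the transition state would be late. It expected the old bond to be stretched beyond its normal length and the new bond to carbon to be fairly advanced.

And the height of the barrier? The forecaster argued that a four-membered ring with poor overlap and separated charge should be costly, and it guessed a high barrier on those grounds.

What does the saddle point look like in the calculation? Its geometry shows 1.74 Å for N1-C4 and 1.87 Å for N2-N5 and 1.61 Å for N5-C4 at the transition state.

How far has each bond changed? A word on the measures: the bond orders are of Wiberg's kind, in the IAO basis and the charges are IAO charges, at B3LYP-D3(BJ)/def2-SVP on the data set's geometries. The calculation gives an N1-C4 bond order of 0.58 at the transition state, an N2-N5 bond order of 0.54 and an N5-C4 bond order of 0.75. The azo linkage keeps an N1-N2 bond order of 1.28. As shares of the whole change, N1-C4 stands at 50% of its change in bond order, and N2-N5 stands at 54% of its change in bond order. For the amide bond, N5-C4 stands at 40% of its change in bond order. Over the ring, on average the three forming and breaking bonds stand at 48% of their change in bond order.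

How is the charge spread over the ring? The calculation puts C4 with a charge of 0.29 e and N5 with a charge of -0.25 e, beside N2 with a charge of -0.04 e and N1 with a charge of -0.15 e.

How high is the barrier? On the convention: what follows is electronic energy at B3LYP-D3/TZVP in the gas phase wherever nothing else is named, with each barrier counted from the separate reactants, each as the data set optimised it on its own. The energies are the RGD1 data set's own, at B3LYP-D3/TZVP; the set assigned the saddle point to this reaction with a trained classifier and reports no path followed from it at a DFT level; bond orders and charges are ours, at B3LYP-D3(BJ)/def2-SVP on the data set's geometries. The calculation gives a barrier of 72.3 kcal/mol in electronic energy at B3LYP-D3/TZVP in the gas phase (above the separate reactants, each as the data set optimised it on its own). For the two sides it gives a reaction energy of 21.7 kcal/mol in electronic energy at B3LYP-D3/TZVP in the gas phase (between the molecules of the two sides, each as the data set optimised it on its own). The way back has a 50.6 kcal/mol reverse barrier in electronic energy at B3LYP-D3/TZVP in the gas phase (above the product as the data set optimised it on its own).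

What became of the guesses? On the height: the blind forecast of 46.0 kcal/mol for the barrier in electronic energy at B3LYP-D3/TZVP in the gas phase (above the separate reactants, each as the data set optimised it on its own) came out 26.3 kcal/mol too low. On the place of the saddle point: the blind forecast that the transition state would be late does not hold: the transition state is central. On the new bond to carbon: the blind forecast of 1.80 Å for N1-C4 at the transition state came out 0.06 Å too long, which counts as a hit. On the amide bond: the forecast of 1.95 Å for N5-C4 came out 0.34 Å too long.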